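`COC(=O)[CH:2]=[N+:7]=[N-:6].CO[C:5]#[CH:8]`

In the diazo ester, C2 carries an ester group and one hydrogen and is bound to N7, with N6 at the end of the chain. In the alkyne, C5 carries a methoxy group and C8 a hydrogen. The step as drawn is `COC(=O)[CH:2]=[N+:7]=[N-:6].CO[C:5]#[CH:8]>>COC(=O)[C@@H:2]1[N:7]=[N:6][CH:8]=[C:5]1OC`. The step drawn here, read from left to right, is a 1,3-dipolar cycloaddition of a diazo compound to an alkyne. Two new bonds, C2-C5 and N6-C8, form, and a ring of five atoms closes.

How high should the barrier be? The forecaster reasoned that C2 was the nucleophilic end of the dipole and N6 its electrophilic end. It reasoned that the methoxy group would leave C8 electron-rich and C5 electrophilic, so that the pairing would be a sensible charge match. The forecaster expected the ester to weaken C2 as a nucleophile and to dampen the drive. It judged the alkyne a poor dipolarophile. The forecaster guessed the barrier from this balance.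

What of the energy released? The forecaster expected the new sigma bonds to make the step exothermic. It reasoned that the product would be the poorer tautomer and that the ester would lose its conjugation at the former diazo carbon, which would trim the gain.

To fix the terms, here the level is ωB97M-V/def2-TZVP//B3LYP-D3(BJ)/def2-SVP in the gas phase, energies are told in electronic energy and a barrier is measured from the separated molecules, save where something else is named. For this saddle point the calculation finds a 19.0 kcal/mol barrier above the separated molecules, in electronic energy at ωB97M-V/def2-TZVP//B3LYP-D3(BJ)/def2-SVP in the gas phase. The blind forecast of 20.0 kcal/mol for the barrier in electronic energy above the separated molecules at ωB97M-V/def2-TZVP//B3LYP-D3(BJ)/def2-SVP in the gas phase was 1.0 kcal/mol too high, which counts as a hit.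

What becomes of that barrier in other kinds of energy? Zero-point energy is the vibrational energy that a molecule keeps even in its lowest state. With it comes a 19.8 kcal/mol barrier above the separated molecules, in electronic energy with zero-point energy at ωB97M-V/def2-TZVP//B3LYP-D3(BJ)/def2-SVP in the gas phase. Enthalpy brings a 19.4 kcal/mol barrier above the separated molecules, in enthalpy at ωB97M-V/def2-TZVP//B3LYP-D3(BJ)/def2-SVP in the gas phase. Free energy gives a 31.8 kcal/mol barrier above the separated molecules, in free energy (harmonic, 1 atm) at ωB97M-V/def2-TZVP//B3LYP-D3(BJ)/def2-SVP in the gas phase. With the low modes after Grimme, the value is a 32.6 kcal/mol barrier above the separated molecules, in free energy (low modes after Grimme, 1 atm) at ωB97M-V/def2-TZVP//B3LYP-D3(BJ)/def2-SVP in the gas phase. The standard state comes next, with a 29.9 kcal/mol barrier above the separated molecules, in free energy (harmonic, 1 M) at ωB97M-V/def2-TZVP//B3LYP-D3(BJ)/def2-SVP in the gas phase and a 30.7 kcal/mol barrier above the separated molecules, in free energy (low modes after Grimme, 1 M) at ωB97M-V/def2-TZVP//B3LYP-D3(BJ)/def2-SVP in the gas phase.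

Where does the count begin? Up to this point it began at the separated molecules. The two partners also form a complex, and from that minimum the computed climb is a 24.3 kcal/mol barrier above the complex of the two partners, in electronic energy at ωB97M-V/def2-TZVP//B3LYP-D3(BJ)/def2-SVP in the gas phase. The same zero yields a 25.7 kcal/mol barrier above the complex of the two partners, in free energy (low modes after Grimme, 1 atm) at ωB97M-V/def2-TZVP//B3LYP-D3(BJ)/def2-SVP in the gas phase.

Where does the step lead? The path ends with a -51.4 kcal/mol reaction energy between the minima at the two ends of the path, in electronic energy at ωB97M-V/def2-TZVP//B3LYP-D3(BJ)/def2-SVP in the gas phase. The smaller basis gives a -47.4 kcal/mol reaction energy between the minima at the two ends of the path, in electronic energy at B3LYP-D3(BJ)/def2-SVP in the gas phase. The two sides show a -56.6 kcal/mol reaction energy between the separate, relaxed molecules of the two sides, in electronic energy at ωB97M-V/def2-TZVP//B3LYP-D3(BJ)/def2-SVP in the gas phase. The blind forecast of -40.0 kcal/mol for the reaction energy in electronic energy between the separate, relaxed molecules of the two sides at ωB97M-V/def2-TZVP//B3LYP-D3(BJ)/def2-SVP in the gas phase was 16.6 kcal/mol too high.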